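Reading the drawing for what sits at the reacting atoms: `O=C1CC[N+:7](=[CH2:2])[N-:1]1.c1cncc(C[C:5]#[CH:6])c1>>O=C1CC[N:7]2[CH2:2][C:5](Cc3cccnc3)=[CH:6][N:1]12`. The step drawn here, read from left to right, is a 1,3-dipolar cycloaddition of an azomethine imine to an alkyne. The azomethine imine is a five-membered ring made of two adjacent nitrogens, two methylene groups and a carbonyl carbon. N7 carries the formal positive charge and, outside the ring, a double bond to the methylene carbon C2, which bears two hydrogens. N1 carries the formal negative charge and stands in the ring between N7 and the carbonyl carbon, so it is the nitrogen of a cyclic amide. The alkyne is a terminal one. C6 is its end and bears one hydrogen. C5 bears a methylene group, and that methylene links the triple bond to a pyridine ring. One ring carbon lies between the point of attachment and the pyridine nitrogen. The pairing as drawn is C2 with C5 and N1 with C6: the bond C2-C5 forms, and the bond N1-C6 forms. C2-N7 drops to a single bond, and C5-C6 goes from a triple to a double bond. The drawing of the product has no formal charge on N7 or N1. What is new in the product is a second five-membered ring, fused to the cyclic amide through the nitrogen-nitrogen bond. In it, C2 is a ring methylene, C5 bears the pyridine-carrying methylene group, and C6 bears its hydrogen and a double bond to C5. The two barriers told here count from the separated molecules; in this class two molecules meet at the saddle point; all at B3LYP-D3(BJ)/def2-SVP, geometries and harmonic frequencies too, as ideal gases at 298.15 K and 1 atm each. To reach a free energy of activation the electronic barrier is corrected for zero-point energy, for thermal enthalpy and, through minus the temperature times its change, for entropy. The correction of +15.0 kcal/mol carries this step's electronic barrier, 4.8 kcal/mol, to the barrier in free energy, 19.8 kcal/mol. Two molecules become one unit at the saddle point, so free motion turns into vibration: the entropy term alone comes to +14.1 kcal/mol. Four in five corrections among 392 counted steps of this class fall between +12.7 kcal/mol and +15.4 kcal/mol; the median is +13.9 kcal/mol; the step told here lies inside that range. An estimate for a further step of the class: its electronic barrier and 13.9 kcal/mol on top, give or take 1.5 kcal/mol; at least four counted steps in five bear that out. Here: 4.8 kcal/mol plus 13.9 kcal/mol makes 18.7 kcal/mol, against 19.8 kcal/mol computed: 1.1 kcal/mol apart, inside the margin.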